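How high is the barrier for `C[C@@H](N)CC/[C:3](C)=[O+:1]\[O-:2]>>CC(N)CC[C:3]1(C)[O:2][O:1]1`, and how far does that number depend on the level of theory?

Let's begin with the bonds. C3-O2 forms, and C3-O1 drops to a single bond. On the left, C3 is double-bonded to O1, which carries a positive charge, and O1 is joined to O2, which carries a negative charge. On the right, C3 is joined to both oxygens, so a ring of three atoms closes, and the formal charges are gone. The two oxygens stay bonded to each other throughout. C3 also carries a methyl group and a four-carbon chain with an amino group on its third carbon, counted from C3. No bond in that chain changes.

Now for the levels of theory. The saddle point and the minima on both sides were optimised at B3LYP-D3(BJ)/def2-SVP, the geometry's own level. Every other level here is a single point on those geometries: the atoms stay where that optimisation put them, and only the energy is evaluated anew.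

That leaves three questions. How high is the saddle point? How much energy separates the two ends of the path? And how far do these numbers differ from one level to the next?

Barriers are counted from the minimum at the reactant end of the path; unless something else is named they are given in electronic energy, in the gas phase, at B3LYP-D3(BJ)/def2-SVP. For the ring closure, the calculation finds a barrier of 22.9 kcal/mol in electronic energy above the minimum at the reactant end of the path at B3LYP-D3(BJ)/def2-SVP in the gas phase. The step as a whole has a reaction energy in electronic energy between the minima at the two ends of the path at B3LYP-D3(BJ)/def2-SVP in the gas phase that comes to -17.9 kcal/mol.

Next comes B3LYP/def2-SVP. The ring closure now has a barrier of 23.1 kcal/mol in electronic energy above the minimum at the reactant end of the path at B3LYP/def2-SVP//B3LYP-D3(BJ)/def2-SVP in the gas phase. For the whole step, the same geometries yield a reaction energy in electronic energy between the minima at the two ends of the path at B3LYP/def2-SVP//B3LYP-D3(BJ)/def2-SVP in the gas phase that comes to -18.2 kcal/mol. What does the dispersion term do to the barrier here? At B3LYP-D3(BJ)/def2-SVP, in electronic energy, the D3(BJ) dispersion term moves the barrier, counted from the minimum at the reactant end of the path, by 0.2 kcal/mol, which counts as about the same.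

The remaining level, ωB97M-V/def2-TZVP, changes functional and basis set at once. On the same geometries, the ring closure has a barrier of 20.1 kcal/mol in electronic energy above the minimum at the reactant end of the path at ωB97M-V/def2-TZVP//B3LYP-D3(BJ)/def2-SVP in the gas phase. The step as a whole comes out with a reaction energy in electronic energy between the minima at the two ends of the path at ωB97M-V/def2-TZVP//B3LYP-D3(BJ)/def2-SVP in the gas phase that comes to -22.8 kcal/mol. How far apart are the barriers at this level and the geometry's own? In electronic energy in the gas phase, the change from B3LYP-D3(BJ)/def2-SVP to ωB97M-V/def2-TZVP//B3LYP-D3(BJ)/def2-SVP lowers the barrier, counted from the minimum at the reactant end of the path, by 2.8 kcal/mol.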